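`CC(C)/[CH:8]=[S+:6]/[O-:4].c1cc([CH:3]=[CH2:5])cs1>>CC(C)[C@@H:8]1[S:6][O:4][C@@H:3](c2ccsc2)[CH2:5]1`

`CC(C)/[CH:8]=[S+:6]/[O-:4].C1CC1[CH:3]=[CH2:5]>>CC(C)[C@H:8]1[S:6][O:4][C@H:3](C2CC2)[CH2:5]1`

Each of the two reactions drawn here, read from left to right, is a 1,3-dipolar cycloaddition of a sulfine (a thiocarbonyl oxide) to an alkene.

The two structures differ in one group on C3: a 3-thienyl group in the 3-thienyl member and a cyclopropyl group in the cyclopropyl member. The 3-thienyl group is a five-membered thiophene ring, bonded to C3 through a ring carbon one atom removed from the ring sulfur. The cyclopropyl group is a three-membered all-carbon ring, bonded to C3 through one of its carbons. The sulfine is the same molecule in both reactions: C8 carries an isopropyl group and a hydrogen and is double-bonded to S6, which bears a positive formal charge, and O4 on S6 bears a negative one. In each alkene, C3 is double-bonded to C5, a terminal methylene carbon. Both reactions form two new bonds, C8-C5 and O4-C3, and none is drawn as breaking. C8-S6 drops to a single bond, as does C5-C3, and the formal charges disappear. The changed group therefore sits directly on an atom that forms a new bond. Each product is a neutral five-membered ring running C8, S6, O4, C3, C5, with the isopropyl group on C8 and the changed group on C3.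

Every barrier below is an electronic energy in the gas phase; two barriers that lie 1.0 kcal/mol or less apart count as too close to call; both members' barriers are counted from the separated molecules; the energies at both levels rest on the geometries optimised at B3LYP-D3(BJ)/def2-SVP.

At B3LYP-D3(BJ)/def2-SVP the barrier is 6.8 kcal/mol for the 3-thienyl member and 7.7 kcal/mol for the cyclopropyl member; at 0.9 kcal/mol apart the two are too close to call.

For the 3-thienyl member the barrier at B3LYP-D3(BJ)/def2-TZVP is 14.3 kcal/mol, for the cyclopropyl member it is 15.8 kcal/mol: the two lie 1.5 kcal/mol apart, and the 3-thienyl member has the lower barrier.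

With the change of level the 3-thienyl member's barrier moves by +7.5 kcal/mol and the cyclopropyl member's by +8.1 kcal/mol; the gap between the two, counted as the cyclopropyl member's barrier less the 3-thienyl member's, changes from +0.9 kcal/mol to +1.5 kcal/mol, by 0.6 kcal/mol.

Among 436 counted pairs that 356 reactions of the class form, 9.1 kcal/mol is the median size of a barrier's move and 0.9 kcal/mol that of a gap's; eight of ten gaps move by 1.5 kcal/mol or less; 297 of the pairs have a gap that is called at B3LYP-D3(BJ)/def2-SVP: at B3LYP-D3(BJ)/def2-TZVP the order is kept in 243 of these, turned round in none and too close to call in 54; the count holds this pair too.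

When a further pair of the class is taken up, the gap at B3LYP-D3(BJ)/def2-TZVP is estimated as the gap at B3LYP-D3(BJ)/def2-SVP, plus or minus 1.5 kcal/mol in eight cases of ten; the barriers themselves move at least twice as far: 9.1 kcal/mol in the median against 0.9 kcal/mol; what is counted is how the change of level carries through a pair, not the error of either level.

Here the gap moves by 0.6 kcal/mol and so lies within the 1.5 kcal/mol that eight of ten keep; the order of the two is too close to call at B3LYP-D3(BJ)/def2-SVP and called at B3LYP-D3(BJ)/def2-TZVP, with the 3-thienyl member the lower.

How often such an estimate holds was counted on some computed cases of the class; for further cases it may hold less often.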